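Let us put on the board what the forecaster could see: the two drawn molecules, the list of bonds that change, the method and the medium, and the questions asked. What it could see nothing of was any computed energy, length or bond order. Here are the structures: partner A is `C[CH:1]=[N+:7]=[N-:2]`, which bears C1, N2 and N7, and partner B is `C[C:6](C)=[CH:4]C=O`, which bears C4 and C6. In the product `C[C@@H:1]1[N:7]=[N:2][C:6](C)(C)[C@@H:4]1C=O` these atoms sit in a five-membered ring. C1-C4 forms and N2-C6 forms, and C4-C6 and C1-N7 each drop to a single bond. C1 carries a methyl group, C6 carries two methyl groups, and C4 carries the aldehyde group.

How does one get from there to numbers? The forecaster reasoned that the carbon end of the three-atom partner would be its nucleophilic end. It thought that the carbon with the two methyl groups would be the most electrophilic carbon of the other partner. The forecaster concluded that the pairing drawn here would be mismatched electronically. It also argued that the nitrogen end would have to approach a carbon flanked by two methyl groups. The forecaster expected both effects to push the barrier up. The carbon-carbon contact should then be the tighter of the two at the saddle point, while the nitrogen-carbon contact was expected to remain long. The ring closure was expected to release a lot of energy, and the forecaster inferred that the transition state would lie early on the path.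

Now we turn to the calculation, and we begin with geometry. The reacting atoms form a ring of five atoms at the saddle point, with the aldehyde carbonyl group s-trans to the reacting C4-C6 double bond. We look at the carbon-carbon contact, where the optimised structure has C1-C4 at 2.31 Å at the transition state. On this distance, the forecast of 2.28 Å for C1-C4 was 0.03 Å too short, which counts as a hit. For scale we write next to it C1-C4 at 1.55 Å at the product end of the path.

Then we move across the ring to the nitrogen end, and there we find N2-C6 at 2.12 Å at the transition state. The forecast of 2.52 Å for N2-C6 was 0.40 Å too long. Once the ring is closed the same pair of atoms shows N2-C6 at 1.50 Å at the product end of the path.

Lengths are one ruler, and bond orders are another. A word on conventions before we use them: charges are IAO charges and bond orders are Wiberg bond orders in the IAO basis, at B3LYP-D3(BJ)/def2-SVP. For the carbon-carbon contact, C1-C4 has made 32% of its change in bond order at the transition state. For the nitrogen-carbon contact, N2-C6 has made 37% of its change in bond order. The bonds inside the two partners respond as well: the saddle point has a bond order of 1.41 for C4-C6 and a bond order of 1.30 for C1-N7. For the whole set of changing bonds we note a synchronicity of 0.92 at the transition state, and along the path the bonds change in one stage. Where does that place the saddle point on the path? On average the two forming bonds stand at 35% of their change in bond order at the transition state. Regarding its position, the blind forecast that the transition state would be early holds: this is an early transition state.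

What passes between the two molecules at that point? In the computed charges, partner A has given up 0.13 e of charge at the transition state. The frontier orbitals go on the board beside this: the gap from the HOMO of partner B to the LUMO of partner A at B3LYP-D3(BJ)/def2-SVP, 5.5 eV, is larger than the gap from the HOMO of partner A to the LUMO of partner B at B3LYP-D3(BJ)/def2-SVP, 4.1 eV.

Only now do we need energies, so we fix the convention: unless something else is named, an energy here is an electronic energy at ωB97M-V/def2-TZVP on geometries from B3LYP-D3(BJ)/def2-SVP in the gas phase, and a barrier is counted from the separated molecules. We take the climb apart at the level of the geometry. The 20.5 kcal/mol of electronic energy to distort partner A, the 10.0 kcal/mol of electronic energy to distort partner B and the electronic interaction energy of -20.7 kcal/mol between them add up to the barrier of 9.8 kcal/mol in electronic energy above the separated molecules at B3LYP-D3(BJ)/def2-SVP in the gas phase. For the closed ring we write down a reaction energy of -37.6 kcal/mol in electronic energy between the separate, relaxed molecules of the two sides at ωB97M-V/def2-TZVP//B3LYP-D3(BJ)/def2-SVP in the gas phase. That leaves the height itself, for which the calculation finds a barrier of 11.9 kcal/mol in electronic energy above the separated molecules at ωB97M-V/def2-TZVP//B3LYP-D3(BJ)/def2-SVP in the gas phase. Set against that number, the blind forecast of 17.0 kcal/mol for the barrier in electronic energy above the separated molecules at ωB97M-V/def2-TZVP//B3LYP-D3(BJ)/def2-SVP in the gas phase was 5.1 kcal/mol too high.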